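`C=[C:2]1[C-:4](C)/[N+:3]1=[N:5]/C`

Let us start with the ring in which the bonds change: three atoms, C2, N3 and C4, and at the saddle point these are the reacting atoms. On the board we have `C=[C:2]1[C-:4](C)/[N+:3]1=[N:5]/C`. C2 carries a methylene group outside the ring. C4 carries a methyl group and the formal negative charge. N3 carries the formal positive charge and is doubly bonded to N5, which holds the other methyl group.

Now we draw the product, `C=[C:2]=[C:4](C)/[N:3]=[N:5]/C`. The ring is gone. N3-C2 breaks, and that is the one bond lost in the drawing. C4-C2 rises to a double bond, so C2 ends up in the middle of two cumulated double bonds. The formal charges on C4 and N3 vanish, and N3 stays attached to C4 and to N5. The whole step on one line is `C=[C:2]1[C-:4](C)/[N+:3]1=[N:5]/C>>C=[C:2]=[C:4](C)/[N:3]=[N:5]/C`.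

What is open, then? How high is the climb to the point where the ring opens? And how much does that number move when we keep the geometries and change only the level at which the energy is evaluated?

Before any number goes on the board we fix the convention: energies are given in electronic energy at B3LYP-D3(BJ)/def2-SVP in the gas phase, unless something else is named, and a barrier is counted from the minimum at the reactant end of the path. The saddle point and the minima on both sides were all optimised there, and the other levels are single points on those structures.

We take the functionals one after another, and for the ring opening the calculation gives the following: on the geometries optimised at B3LYP-D3(BJ)/def2-SVP, the saddle point's and those of the minima on both sides, the barrier in electronic energy above the minimum at the reactant end of the path in the gas phase comes to 7.5 kcal/mol at B3LYP/def2-SVP, 11.0 kcal/mol at M06-2X/def2-TZVP and 8.0 kcal/mol at B3LYP-D3(BJ)/def2-SVP.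

The reaction energies are a separate matter. On the geometry's own level the calculation gives a reaction energy of -34.7 kcal/mol in electronic energy between the minima at the two ends of the path at B3LYP-D3(BJ)/def2-SVP in the gas phase. With the dispersion term left out we get a reaction energy of -34.9 kcal/mol in electronic energy between the minima at the two ends of the path at B3LYP/def2-SVP//B3LYP-D3(BJ)/def2-SVP in the gas phase. With the other functional we get a reaction energy of -35.9 kcal/mol in electronic energy between the minima at the two ends of the path at M06-2X/def2-TZVP//B3LYP-D3(BJ)/def2-SVP in the gas phase.

Now the shifts of the barrier against the geometry's own level, in the same order. For the dispersion term, at B3LYP-D3(BJ)/def2-SVP, in electronic energy, the D3(BJ) dispersion term moves the barrier, counted from the minimum at the reactant end of the path, by 0.4 kcal/mol, which counts as about the same. For the other functional, going from B3LYP-D3(BJ)/def2-SVP to M06-2X/def2-TZVP//B3LYP-D3(BJ)/def2-SVP, in electronic energy in the gas phase, raises the barrier, counted from the minimum at the reactant end of the path, by 3.0 kcal/mol.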